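How high is the barrier of this step at each of two levels of theory, where does it stand among the steps of its class, and what is to be allowed for on a next step of that class? In `C[O:2][C:4](C)(C)[CH:1]1O[O:5]1>>C[O:2][C@H:1]1O[O:5][C:4]1(C)C`, C1 bears one hydrogen and belongs to a three-membered ring with two oxygen atoms, one of them O5, and its neighbour C4 bears two methyl groups and the methoxy oxygen O2. This step is classed by the bonds that change in it: two carbon-oxygen bonds form and two carbon-oxygen bonds break; the other members are steps that start from one molecule, taken from two public data sets and computed anew, that share this pattern. Membership goes by the changing bonds and by which of them share an atom, not by what else the molecule bears; the largest member has 9 non-hydrogen atoms. The ring of the reactant is made of C1, O5 and an oxygen that carries no label; these two oxygen atoms are bonded to each other and each is bonded to C1. O2 stands between C4 and the methyl carbon of the methoxy group. At one labelled oxygen, C1-O5 breaks and C4-O5 forms, which carries O5 over to C4. At the other, C4-O2 breaks and C1-O2 forms, which carries the methoxy group over to C1. At the saddle point, C1, O2, C4 and O5 form a ring of four atoms. The product has a new four-membered ring of C1, C4, O5 and the unlabelled oxygen; C1 now bears the methoxy group, and C4 bears O5 and the two methyl groups. Counted from the minimum at the reactant end of the path: electronic energies, gas phase, geometries from B3LYP-D3(BJ)/def2-SVP throughout. 65.4 kcal/mol at B3LYP-D3(BJ)/def2-SVP, 68.4 kcal/mol at ωB97M-V/def2-TZVP: this step's barrier moves by +3.0 kcal/mol between the two. The class's own record, 127 steps computed alike: a median move of +3.4 kcal/mol, eight of ten from +0.9 kcal/mol to +5.3 kcal/mol: this step lies inside that span. Take the barrier at B3LYP-D3(BJ)/def2-SVP of a next step computed alike and add the median of its class; the barrier at ωB97M-V/def2-TZVP should lie within 2.5 kcal/mol of that: of the steps counted, eight of ten or more bear that out. If nothing is added, this step's barrier at B3LYP-D3(BJ)/def2-SVP is 3.0 kcal/mol off the one at ωB97M-V/def2-TZVP; the class's median added gives a sum of 68.8 kcal/mol, 0.4 kcal/mol away: within the allowance. This step belongs to the 127 steps counted.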